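`O=[S:7]1(=O)[CH2:2][CH:3]=[C:8](c2ccccn2)[CH2:1]1`

Start with what stands around the bonds that have to go. S7 carries two oxygens and sits in a ring, bound to two methylene carbons, C1 and C2. Counting around the ring gives five atoms: S7, C1, C8, C3 and C2. C2 has C3 as its other neighbour, and C3 is joined to C8 by the double bond as drawn. C8 carries the pyridyl group and is also bound to C1, so the ring closes back to S7. The starting sulfone is `O=[S:7]1(=O)[CH2:2][CH:3]=[C:8](c2ccccn2)[CH2:1]1`.

At the other end of the step, S7 has left with both its oxygens as sulfur dioxide, `O=[S:7]=O`, and the carbon skeleton has become the diene `[CH2:2]=[CH:3][C:8](=[CH2:1])c1ccccn1`. Two bonds break, C2-S7 and C1-S7. C2-C3 rises to a double bond, C8-C1 rises to a double bond, and C3-C8 drops to a single bond. C1 and C2 end up as the two methylene ends of the diene.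

The forecaster reasoned that the path would run in one stage, with both carbon-sulfur bonds breaking through a single transition state. It thought that the pyridyl group on C8 would help most once radical character reached C8. It reasoned that C2-S7 should stretch first, because the partial allyl unit would then span C2, C3 and C8 with the pyridyl group at its end. If C1-S7 stretched first, the pyridyl group would sit at the middle of the allyl unit and would contribute little. The forecaster concluded that C2-S7 would change before C1-S7 within that one stage.

The forecaster assumed that the extrusion would cost energy on the electronic surface, and it judged that the transition state would be central with both carbon-sulfur bonds stretched. The forecaster reasoned that the size of the barrier would reflect the two carbon-sulfur bonds that would have to be homolysed in concert.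

Now for the path itself, from the reactant end to the product end. Barriers are counted from the minimum at the reactant end of the path; unless something else is named they are given in electronic energy, in the gas phase, at B3LYP-D3(BJ)/def2-SVP. Bond orders are Wiberg bond orders in the IAO basis and charges are IAO charges.

Partway along the climb, the thing to look at is the distance from S7 to each of its two carbons: at 25% of the stretch of the path in which the bonds change the electronic energy at B3LYP-D3(BJ)/def2-SVP in the gas phase is 15.7 kcal/mol above the minimum at the reactant end of the path, with C2-S7 at 2.22 Å (bond order 0.48), C1-S7 at 1.96 Å (0.64).

Where does the top of the climb lie? The transition state lies at 45% of the stretch of the path in which the bonds change. The blind forecast that the transition state would be central holds: judged by how far the bond changes have come, the transition state is central.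

How high is that top? The calculation comes to a barrier in electronic energy above the minimum at the reactant end of the path at B3LYP-D3(BJ)/def2-SVP in the gas phase that comes to 20.2 kcal/mol, and beside it stands a barrier in electronic energy above the minimum at the reactant end of the path at ωB97M-V/def2-TZVP//B3LYP-D3(BJ)/def2-SVP in the gas phase that comes to 34.9 kcal/mol. On the height of the climb, the blind forecast of 35.0 kcal/mol for the barrier in electronic energy above the minimum at the reactant end of the path at B3LYP-D3(BJ)/def2-SVP in the gas phase was 14.8 kcal/mol too high.

The next place to look at S7 and its two carbons is on the product side of the transition state, where at 51% of the stretch of the path in which the bonds change the electronic energy at B3LYP-D3(BJ)/def2-SVP in the gas phase is 19.7 kcal/mol above the minimum at the reactant end of the path, with C2-S7 at 2.56 Å (bond order 0.20), C1-S7 at 2.24 Å (0.36).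

Do the two bonds go together or one after the other? C2-S7 is half changed at 35% of the stretch of the path in which the bonds change, and C1-S7 is half changed at 49% of that stretch. At the transition state, C2-S7 is further along than C1-S7. The blind forecast that C2-S7 would change before C1-S7 along the path has the numbers leaning in its favour: they put C2-S7 ahead, though not by enough on every measure for a firm call.

There remains the path as a whole: the forecast that the path would run in one stage holds: the path has a single stage.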